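We begin at the far end of `O=C1C[C@@H](c2ccc(O)cc2)Oc2c[c:9](O)[c:1](-[c:3]3[c:4](O)c4c(c[c:8]3[OH:5])O[C@H](c3ccc(O)cc3)CC4=O)[c:2]([OH:6])c21`, molecule A, on a phenol ring, and walk inward. That ring hangs from a saturated carbon of a ring holding an oxygen and a ketone, and this ring is fused to a benzene ring that reaches C1. From there C3-C1 leads to a second benzene ring, fused in the same way and carrying its own phenol ring at the opposite end. Now we turn to `[H]/N=C(/N)c1ccc2[nH]c(-c3cc([C@@H](CC(=O)O)C(=O)O)[cH:12][c:10](-[c:14]4[cH:11]c(NC(N)=O)cc[c:16]4[OH:13])[c:15]3[OH:19])nc2c1`, molecule B. From the amidine end we pass through a benzimidazole to a phenol ring carrying a side chain with two carboxylic acid groups. C10 on that ring reaches C14 on a second phenol ring, which also carries a urea.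

The step, each time, is a biaryl-type turn through the plane. In both drawings the moving bond joins two benzene rings, carbon to carbon. Energies and coordinates come from the neural network potential OrbMol v2. The drawings part at the flanking carbons. Next to the axis of molecule A, C9 bears a hydroxy group, C2 bears a hydroxy group, C8 bears a hydroxy group and C4 bears a hydroxy group. Around C14-C10 of molecule B, C15 bears a hydroxy group, C12 bears a hydrogen, C16 bears a hydroxy group and C11 bears a hydrogen. Do hydroxy groups on every flanking carbon ask for a taller climb than a mix of hydroxy groups and hydrogens?

We take molecule A first. Going through the plane brings C8 of molecule A past C2 and C4 past C9. Each passage sets a hydroxy-bearing carbon against another hydroxy-bearing carbon. At the start the twist of one ring against the other of molecule A is about 60°, at the transition state 9°, at the end about 60°. On the board, O5 carries H5 and O6 sits on C2. At the saddle point, where C8 of molecule A meets C2, H5···O6 is down to 1.57 Å. A turn about C8-O5 of molecule A comes with the motion. Barriers count from the starting minimum, as gas-phase electronic energy. We write down a climb of 34.2 kcal/mol to the saddle point for molecule A. One starting conformer of each molecule was followed. End minus start of molecule A comes to 0.1 kcal/mol, and the two count as level.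

On to molecule B. Going through the plane brings C16 of molecule B past C12 and C11 past C15. Each passage here pairs a hydroxy-bearing carbon with a hydrogen-bearing one. At the saddle point the twist about C14-C10 of molecule B comes to 1°; it is about 50° at the start and about 55° at the end. At the transition state the torsion angle C16-C14-C10-C15 of molecule B comes to 179°. At the saddle point C14-C10 of molecule B comes to 1.50 Å; it is 1.49 Å at the start and 1.49 Å at the end. The angle C14-C10-C15 of molecule B reads 124° at the saddle, against 121° at the start and 121° at the end. We read O13 on C16 and H12 on C12. On the edge where C16 of molecule B faces C12, the closest contact at the saddle point is O13···H12 at 1.91 Å. Likewise H11 sits on C11 and O19 on C15. Where C11 of molecule B passes C15, the nearest approach is H11···O19 at 1.94 Å. The board now carries a climb of 7.2 kcal/mol to the saddle point for molecule B. End minus start of molecule B is 0.2 kcal/mol, too little to call one the lower.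

The potential approximates ωB97M-V with def2-TZVPD. Each barrier belongs to the path we traced, from the start over the saddle point. Each molecule has a single computed transition state here, and others may exist. Now we set the two climbs side by side. From molecule B to molecule A the barrier goes up by 27.0 kcal/mol. Away from the moving bond, molecule A carries its ketone rings and outer phenol rings, and molecule B its benzimidazole, urea and carboxylic acid groups. These molecules differ in more than the groups beside the axis.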